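Notes on the bridged lactone `C[C@H]1[C@H](Cl)[C@H:6]2[CH:1]=[CH:7][C@@H:8]1[O:3][C:5]2=O`, reading the drawing first. C6 and C8 are the two bridgeheads. C6 carries the carbonyl carbon C5, and the carbon bearing the chlorine is its neighbour in the ring. C8 carries the ring oxygen O3, and the carbon bearing the methyl group is its neighbour. On the other side, the alkene C1-C7 links the two bridgeheads, with C1 on C6 and C7 on C8. The reaction as drawn: `C[C@H]1[C@H](Cl)[C@@H:6]2[C:5](=O)[O:3][C@H:8]1[CH:7]=[CH:1]2>>O=[C:5]=[O:3].C[C@H]1[C@H](Cl)[CH:6]=[CH:1][CH:7]=[CH:8]1`.

As drawn, from left to right, this step is a retro-Diels-Alder loss of carbon dioxide from the bicyclic adduct of a 2-pyrone and an alkene.

Two bonds break, C6-C5 and C8-O3. C1-C7 drops to a single bond. C6-C1 and C7-C8 each rise to a double bond, and so does O3-C5 in the departing fragment. Note to self: bond orders are Wiberg bond orders in the IAO basis.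

The forecaster reasoned from the structures that six electrons would move around the ring in a single cyclic shift, and it expected one transition state and one stage. It judged the two breaking bonds to be unequal. C8-O3 should stretch ahead, the forecaster argued, as the more polar bond and part of an ester. C6-C5 was expected to wait until allylic character had built up at C6 through C1-C7. For the height of the barrier, the forecaster reasoned that the departure of a very stable small molecule should make the step easier than the parent hydrocarbon case. The methyl group and the chlorine should matter only modestly. The forecaster thought that bond breaking would be substantial at the top while the diene would still be unfinished, and it concluded that the transition state should sit near the middle of the path.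

Now the path. The setting, unless another is named: electronic energy, B3LYP-D3(BJ)/def2-SVP, the gas phase, with a barrier measured from the minimum at the reactant end of the path.

In the calculation, looking at C6-C5 and C8-O3, the point at 1% of the stretch of the path in which the bonds change has an electronic energy at B3LYP-D3(BJ)/def2-SVP in the gas phase of 8.2 kcal/mol above the minimum at the reactant end of the path, with 1.53 Å for C6-C5 (bond order 0.92), 1.62 Å for C8-O3 (0.82).

Where does the transition state lie? The transition state comes at 51% of the stretch of the path in which the bonds change.

Back to C6-C5 and C8-O3: the point at 51% of the stretch of the path in which the bonds change has an electronic energy at B3LYP-D3(BJ)/def2-SVP in the gas phase of 32.0 kcal/mol above the minimum at the reactant end of the path, with 1.79 Å for C6-C5 (bond order 0.58), 2.17 Å for C8-O3 (0.28).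

The blind forecast that the transition state would be central holds: judged by how far the bond changes have come at the transition state, 53% on average (under 40% early, over 60% late), the transition state is central; the per cent of the stretch says where it lies on the way, which is another measure.

Do the two bonds change together or one after the other? The blind forecast that C8-O3 would change before C6-C5 along the path holds: along the path C8-O3 changes before C6-C5.

Per bond, C8-O3 is half changed at 39% of the stretch of the path in which the bonds change, while C6-C5 is half changed at 59% of that stretch.

As to the shape of the path, the blind forecast that the path would run in one stage holds: along the path the bonds change in one stage.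

How high is the climb? The calculation has a barrier of 39.1 kcal/mol at ωB97M-V/def2-TZVP//B3LYP-D3(BJ)/def2-SVP in the gas phase, in electronic energy, above the minimum at the reactant end of the path.

Beside it stands a barrier of 32.0 kcal/mol at B3LYP-D3(BJ)/def2-SVP in the gas phase, in electronic energy, above the minimum at the reactant end of the path.

The blind forecast of 33.0 kcal/mol for the barrier in electronic energy above the minimum at the reactant end of the path at B3LYP-D3(BJ)/def2-SVP in the gas phase came out 1.0 kcal/mol too high, which counts as a hit.

The path goes on beyond the point at 51% of the stretch of the path in which the bonds change: the energy there is still 41.4 kcal/mol above the minimum at the product end of the path.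

The calculation gives a reaction energy of -9.4 kcal/mol at B3LYP-D3(BJ)/def2-SVP in the gas phase, in electronic energy, between the minima at the two ends of the path.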